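The bonds to name in `O=[C:2]1[C@@H:1]2C[C@@H](Oc3ccccc3)[C@@H:4]([CH:3]=[CH:6]2)[O:5]1>>O=[C:2]=[O:5].c1ccc(O[C@@H]2C[CH:1]=[CH:6][CH:3]=[CH:4]2)cc1` are C1-C2 and C4-O5, and both of them break. The step drawn here, read from left to right, is a retro-Diels-Alder loss of carbon dioxide from the bicyclic adduct of a 2-pyrone and an alkene. C2 departs with O5 and its carbonyl oxygen as carbon dioxide, and O5-C2 gains double-bond character. In the ring that remains, C1-C6 rises to a double bond, C3-C4 rises to a double bond, and C6-C3 drops to a single bond. The phenoxy group stays on its carbon next to C4.

A chemist planning around this step wants one thing from the calculation: how high is the saddle point? But what exactly does the word barrier mean here? What happens to the number when the kind of energy changes, and what happens when the count starts from a different place? Each figure below belongs to one and the same saddle point; only the bookkeeping differs.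

To fix the terms, barriers are counted from the reactant at its lowest located minimum; unless something else is named they are given in electronic energy, in the gas phase, at ωB97M-V/def2-TZVP//B3LYP-D3(BJ)/def2-SVP. The calculation finds a barrier of 39.8 kcal/mol in electronic energy above the reactant at its lowest located minimum at ωB97M-V/def2-TZVP//B3LYP-D3(BJ)/def2-SVP in the gas phase. Next on the ladder of energies comes a barrier of 37.3 kcal/mol in electronic energy with zero-point energy above the reactant at its lowest located minimum at ωB97M-V/def2-TZVP//B3LYP-D3(BJ)/def2-SVP in the gas phase.

The enthalpy of activation is the heat content of the saddle point minus that of the starting molecule, with vibrational, rotational and translational energy included. For this step the ladder continues with a barrier of 37.7 kcal/mol in enthalpy above the reactant at its lowest located minimum at ωB97M-V/def2-TZVP//B3LYP-D3(BJ)/def2-SVP in the gas phase.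

Free energy is the next kind, and its harmonic form brings a barrier of 36.7 kcal/mol in free energy (harmonic, 1 atm) above the reactant at its lowest located minimum at ωB97M-V/def2-TZVP//B3LYP-D3(BJ)/def2-SVP in the gas phase. A separate treatment of the low modes brings a barrier of 36.9 kcal/mol in free energy (low modes after Grimme, 1 atm) above the reactant at its lowest located minimum at ωB97M-V/def2-TZVP//B3LYP-D3(BJ)/def2-SVP in the gas phase. The remaining choice is the standard state, and in the harmonic form its change brings a barrier of 36.7 kcal/mol in free energy (harmonic, 1 M) above the reactant at its lowest located minimum at ωB97M-V/def2-TZVP//B3LYP-D3(BJ)/def2-SVP in the gas phase. With the low modes treated separately, the same change brings a barrier of 36.9 kcal/mol in free energy (low modes after Grimme, 1 M) above the reactant at its lowest located minimum at ωB97M-V/def2-TZVP//B3LYP-D3(BJ)/def2-SVP in the gas phase.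

From where is all this counted? So far every figure has started at the reactant at its lowest located minimum. The path itself has a minimum of its own at its reactant end, and counting from that point the calculation has a barrier of 39.5 kcal/mol in electronic energy above the minimum at the reactant end of the path at ωB97M-V/def2-TZVP//B3LYP-D3(BJ)/def2-SVP in the gas phase.

Beyond the saddle point lie carbon dioxide and the phenoxy-bearing ring. The path ends with a -5.3 kcal/mol reaction energy in electronic energy between the minima at the two ends of the path at ωB97M-V/def2-TZVP//B3LYP-D3(BJ)/def2-SVP in the gas phase. The geometry method gives a -8.5 kcal/mol reaction energy in electronic energy between the minima at the two ends of the path at B3LYP-D3(BJ)/def2-SVP in the gas phase.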